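`O=[CH:3][O:9][CH:1]=O`

Student: What does an amino group on C3 in place of hydrogen do to this decarboxylation?

Begin with the bonds. In `O=[CH:3][O:9][CH:1]=O` the C1-H1 bond breaks, the C3-O9 bond breaks, and the C3-H1 bond forms; the products are `O=[C:1]=[O:9]` and `[CH2:3]=O`. The reacting atoms C1, H1, C3 and O9 form a ring of four atoms at the transition state. The amino member is `N[C:3](=O)[O:9][CH:1]=O`, and it gives `N[CH:3]=O` beside the same second product. The varied group sits on C3 itself, an atom that gives up its bond to O9 and takes up a bond to the former H1. How high is each barrier? How far has each bond at C3 come at the saddle point?

For the energies, what follows is electronic energy at B3LYP-D3/TZVP in the gas phase wherever nothing else is named, with each barrier counted from the reactant as the data set optimised it on its own. The energies are the RGD1 data set's own, at B3LYP-D3/TZVP; the set assigned each saddle point to its reaction with a trained classifier and reports no path followed from any of them at a DFT level; bond orders and charges are ours, at B3LYP-D3(BJ)/def2-SVP on the data set's geometries. On the two barriers, going from the hydrogen member to the amino member raises the barrier in electronic energy at B3LYP-D3/TZVP in the gas phase (above the reactant as the data set optimised it on its own) by 7.6 kcal/mol, from 48.8 kcal/mol to 56.4 kcal/mol.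

Now the two saddle points, one bond at a time; the bond orders are of Wiberg's kind, in the IAO basis, at B3LYP-D3(BJ)/def2-SVP on the data set's geometries. The group stands on C3. The bond to ask about next is C3-O9, which breaks: the share of its change in bond order that C3-O9 has made at the transition state of the amino member, 75%, is larger than that at the transition state of the hydrogen member, 63%. The other bond at C3 is the new one to H1: the share of its change in bond order that C3-H1 has made at the transition state of the amino member, 28%, is smaller than that at the transition state of the hydrogen member, 36%. Then the bond that gives up H1: the share of its change in bond order that C1-H1 has made at the transition state of the amino member, 37%, is smaller than that at the transition state of the hydrogen member, 45%.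

Within the hydrogen member, C3-O9 is further along than C3-H1 at the transition state of the hydrogen member, and at the transition state of the hydrogen member, C3-O9 is further along than C1-H1. Within the amino member, at the transition state of the amino member, C3-O9 is further along than C3-H1, and C3-O9 is further along than C1-H1 at the transition state of the amino member.

How evenly do the three bonds change? In the calculation, the synchronicity at the transition state of the amino member, 0.70, is smaller than that at the transition state of the hydrogen member, 0.84. On the average over the three bonds, the mean share of their change in bond order that the three forming and breaking bonds have made at the transition state of the hydrogen member, 48%, and that at the transition state of the amino member, 46%, are about the same, and the transition state is central in both members.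

For the products, computed as separate molecules, the reaction energy in electronic energy at B3LYP-D3/TZVP in the gas phase (between the molecules of the two sides, each as the data set optimised it on its own) for the hydrogen member, -8.7 kcal/mol, is higher than that for the amino member, -14.1 kcal/mol.

Which share at C3-O9 goes with the lower barrier in this pair?

In this pair the lower barrier in electronic energy at B3LYP-D3/TZVP in the gas phase goes with the smaller share of its change in bond order that C3-O9 has made at the transition state.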